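Let us start with the bonds. In `N[C@H:5]1C[O:4][C:6]1=[O:3]` one bond has to be made, C5-O4 forms, and two have to go: C5-C6 breaks and O4-C6 breaks. What does that do to the molecule? Read the drawing with me. The reactant is a four-membered ring: C5, an unlabelled methylene carbon, O4 and C6, with O3 double-bonded to C6 outside the ring and an amino group on C5. C6 is held in the ring by exactly the two bonds that are lost, so C6 leaves and takes O3 with it as `[O+:3]#[C-:6]`. What remains? C5, the methylene carbon and O4 are now joined in a three-membered ring, `N[C@H:5]1C[O:4]1`, and the amino group still stands on C5.

And the saddle point? There three of the four labelled atoms form a ring, and one bond that changes, C6-O3, lies outside it.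

Now the matter for today. The saddle point and the minima on both sides of it were optimised at B3LYP-D3(BJ)/def2-SVP, and every other level you will hear about is a single point on those geometries. How high is the barrier of this step? How much does the number depend on the level at which you ask for it? Before any energy you need the convention: barriers are counted from the minimum at the reactant end of the path; unless something else is named they are given in electronic energy, in the gas phase, at B3LYP-D3(BJ)/def2-SVP.

We take the shifts before the barriers, one level after another. Begin with the same name minus its dispersion term: going from B3LYP-D3(BJ)/def2-SVP to B3LYP/def2-SVP//B3LYP-D3(BJ)/def2-SVP, in electronic energy in the gas phase, moves the barrier, counted from the minimum at the reactant end of the path, by 0.1 kcal/mol, which counts as about the same. What about the next level? In the calculation, going from B3LYP-D3(BJ)/def2-SVP to M06-2X/def2-TZVP//B3LYP-D3(BJ)/def2-SVP, in electronic energy in the gas phase, moves the barrier, counted from the minimum at the reactant end of the path, by 0.4 kcal/mol, which counts as about the same. One level is left, and for it going from B3LYP-D3(BJ)/def2-SVP to ωB97M-V/def2-TZVP//B3LYP-D3(BJ)/def2-SVP, in electronic energy in the gas phase, moves the barrier, counted from the minimum at the reactant end of the path, by 0.3 kcal/mol, which counts as about the same.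

Those are the shifts; now you can hear the barriers themselves, in the same order of levels. For this expulsion of C6 and O3 from the ring, on the geometries optimised at B3LYP-D3(BJ)/def2-SVP, the saddle point's and those of the minima on both sides, the barrier in electronic energy above the minimum at the reactant end of the path in the gas phase comes to 59.9 kcal/mol at B3LYP-D3(BJ)/def2-SVP, 60.0 kcal/mol at B3LYP/def2-SVP, 60.3 kcal/mol at M06-2X/def2-TZVP and 59.5 kcal/mol at ωB97M-V/def2-TZVP.

What of the energy between the two ends of the path? At the geometry's own level the computed value is a reaction energy of 27.2 kcal/mol in electronic energy between the minima at the two ends of the path at B3LYP-D3(BJ)/def2-SVP in the gas phase. The single point that comes next yields a reaction energy of 26.4 kcal/mol in electronic energy between the minima at the two ends of the path at B3LYP/def2-SVP//B3LYP-D3(BJ)/def2-SVP in the gas phase. Then you have a reaction energy of 20.0 kcal/mol in electronic energy between the minima at the two ends of the path at M06-2X/def2-TZVP//B3LYP-D3(BJ)/def2-SVP in the gas phase. The list closes with a reaction energy of 22.0 kcal/mol in electronic energy between the minima at the two ends of the path at ωB97M-V/def2-TZVP//B3LYP-D3(BJ)/def2-SVP in the gas phase.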